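Two bonds have to be made and none has to be broken in `C[C:1](C)=[C:4]=O.FC(F)[C:8]#[CH:7]>>C[C:1]1(C)[C:4](=O)[C:8](C(F)F)=[CH:7]1`: C1-C7 and C4-C8 form. The step drawn here, read from left to right, is a [2+2] cycloaddition of a ketene with an alkyne to a cyclobutenone. The ketene partner carries two methyl groups on C1, which is double-bonded to C4, and C4 in turn is double-bonded to the oxygen. The alkyne is a terminal one: C7 bears the hydrogen, and C8 bears the difluoromethyl group, whose carbon holds both fluorine atoms, so no fluorine stands on a reacting atom. The new bond C1-C7 joins the methyl-bearing carbon of the ketene to the hydrogen-bearing carbon of the alkyne, and the new bond C4-C8 joins the carbonyl carbon to the substituted alkyne carbon. C1-C4 drops to a single bond, and the triple bond C8-C7 becomes a double bond. The product is a four-membered ring with the atoms in the order C1, C4, C8, C7. C1 ends with four carbon neighbours: its two methyl carbons, C4 and C7. The geometries are those optimised in the gas phase, and a solvent model enters by single-point energies on them; one level serves throughout, B3LYP-D3(BJ)/def2-SVP, and the energies are electronic; every barrier is taken from the separated molecules. For this step a barrier of 21.1 kcal/mol in the gas phase stands beside one of 20.2 kcal/mol in a conductor-like polarizable continuum model of acetonitrile: a change of -0.9 kcal/mol. Looking at all 80 counted steps of this class, a median shift of -1.7 kcal/mol is found, and a span of -3.2 kcal/mol to -0.4 kcal/mol for eight of ten; this step, itself counted, lies within that span. Where a further step of this class comes in, take 1.7 kcal/mol off its barrier in the gas phase to estimate the one in the conductor-like model of acetonitrile; the margin on that is 1.5 kcal/mol, the span's greatest distance from the median; the margin is on the shift alone, not on how true the continuum model is; the margin of this class is larger than half of its median shift (1.5 kcal/mol against 1.7 kcal/mol): in eight of ten counted steps the barrier shifts the same way, by -3.2 kcal/mol at one end and -0.4 kcal/mol at the other. Taking this step as the case, 21.1 kcal/mol less 1.7 kcal/mol is 19.4 kcal/mol; computed in the conductor-like model of acetonitrile, the barrier is 20.2 kcal/mol; the two lie 0.8 kcal/mol apart, inside the margin; the barrier in the gas phase, left as it is, lies 0.9 kcal/mol from the value computed in the conductor-like model of acetonitrile.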